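What is the barrier of the step `Br[c:2]1[cH:9][cH:4]o[cH:8]1.O=C1C=C(Br)C(=O)[CH:5]=[CH:3]1>>O=C1C=C(Br)C(=O)[C@@H:5]2[C@H:8]3O[C@H:4]([CH:9]=[C:2]3Br)[C@H:3]12`, and what does that word stand for here?

The ring of atoms in which the bonds change has six members: C4, C9, C2 and C8 of `Br[c:2]1[cH:9][cH:4]o[cH:8]1`, with C3 and C5 of `O=C1[CH:3]=[CH:5]C(=O)C(Br)=C1`. In `Br[c:2]1[cH:9][cH:4]o[cH:8]1`, C4 and C8 are the two carbons bonded to the ring oxygen, and C2 carries the bromine. In `O=C1[CH:3]=[CH:5]C(=O)C(Br)=C1`, C3 and C5 are the two carbons of the carbon-carbon double bond that carries no bromine, and each stands next to a carbonyl carbon. Two bonds form, C4-C3 and C8-C5, and the oxygen ends up as a bridge across the new six-membered ring. C3-C5 drops to a single bond. Taking the five-membered ring with localised double bonds, C4-C9 drops to a single bond, C2-C8 drops to a single bond, and C9-C2 rises to a double bond. The saddle point has the endo shape.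

The step drawn here, read from left to right, is a Diels-Alder reaction.

Three things stay open. How high is the saddle point above the separated molecules? How far does that height move from one kind of energy to the next? How far does it move from one level of theory to the next?

To answer, one convention is needed: the level is ωB97M-V/def2-TZVP//B3LYP-D3(BJ)/def2-SVP in the gas phase, the energies are given in electronic energy and a barrier is counted from the separated molecules, unless something else is named. The bare electronic energy is the place to begin, and the calculation gives the step a 12.8 kcal/mol barrier in electronic energy above the separated molecules at ωB97M-V/def2-TZVP//B3LYP-D3(BJ)/def2-SVP in the gas phase. With zero-point energy included, the step shows a 13.8 kcal/mol barrier in electronic energy with zero-point energy above the separated molecules at ωB97M-V/def2-TZVP//B3LYP-D3(BJ)/def2-SVP in the gas phase. As a shift, the barrier, counted from the separated molecules, moves by 1.0 kcal/mol when electronic energy with zero-point energy takes the place of electronic energy at B3LYP-D3(BJ)/def2-SVP in the gas phase: the two values count as about the same. Enthalpy is the next kind, and here the step has a 13.4 kcal/mol barrier in enthalpy above the separated molecules at ωB97M-V/def2-TZVP//B3LYP-D3(BJ)/def2-SVP in the gas phase. As a shift, the barrier, counted from the separated molecules, moves by 0.6 kcal/mol when enthalpy takes the place of electronic energy at B3LYP-D3(BJ)/def2-SVP in the gas phase: the two values count as about the same.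

The free energy of activation is the difference in Gibbs free energy between the saddle point and the reactants, each taken in the same standard state. In free energy the step carries a 27.7 kcal/mol barrier in free energy (harmonic, 1 atm) above the separated molecules at ωB97M-V/def2-TZVP//B3LYP-D3(BJ)/def2-SVP in the gas phase. As a shift, the barrier, counted from the separated molecules, rises by 14.9 kcal/mol when free energy (harmonic, 1 atm) takes the place of electronic energy at B3LYP-D3(BJ)/def2-SVP in the gas phase. Treating the low modes after Grimme brings a 28.5 kcal/mol barrier in free energy (low modes after Grimme, 1 atm) above the separated molecules at ωB97M-V/def2-TZVP//B3LYP-D3(BJ)/def2-SVP in the gas phase. A change of standard state brings a 25.8 kcal/mol barrier in free energy (harmonic, 1 M) above the separated molecules at ωB97M-V/def2-TZVP//B3LYP-D3(BJ)/def2-SVP in the gas phase. With the low modes after Grimme, that standard state brings a 26.6 kcal/mol barrier in free energy (low modes after Grimme, 1 M) above the separated molecules at ωB97M-V/def2-TZVP//B3LYP-D3(BJ)/def2-SVP in the gas phase.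

Now the geometries stay as they are, and the level of theory alone is varied. One set of structures, the saddle point and the minima on both sides as optimised at B3LYP-D3(BJ)/def2-SVP, gives a barrier in electronic energy above the separated molecules in the gas phase of 9.9 kcal/mol at B3LYP-D3(BJ)/def2-SVP, 9.6 kcal/mol at B3LYP-D3(BJ)/6-31G(d), 8.9 kcal/mol at PBE0-D3(BJ)/def2-TZVP, 11.4 kcal/mol at ωB97X-D/def2-SVP and 12.8 kcal/mol at ωB97M-V/def2-TZVP. Shift by shift, set against B3LYP-D3(BJ)/def2-SVP, B3LYP-D3(BJ)/6-31G(d)//B3LYP-D3(BJ)/def2-SVP moves the barrier, counted from the separated molecules, by 0.3 kcal/mol: the two values count as about the same; both barriers are in electronic energy in the gas phase. Next, set against B3LYP-D3(BJ)/def2-SVP, PBE0-D3(BJ)/def2-TZVP//B3LYP-D3(BJ)/def2-SVP moves the barrier, counted from the separated molecules, by 1.0 kcal/mol: the two values count as about the same; both barriers are in electronic energy in the gas phase. Then, set against B3LYP-D3(BJ)/def2-SVP, ωB97X-D/def2-SVP//B3LYP-D3(BJ)/def2-SVP raises the barrier, counted from the separated molecules, by 1.5 kcal/mol; both barriers are in electronic energy in the gas phase.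

Where does the step lead? The step has a -7.2 kcal/mol reaction energy in electronic energy between the minima at the two ends of the path at ωB97M-V/def2-TZVP//B3LYP-D3(BJ)/def2-SVP in the gas phase. The calculation also returns a -0.3 kcal/mol reaction energy in electronic energy between the minima at the two ends of the path at B3LYP-D3(BJ)/def2-SVP in the gas phase.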